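Which bonds change in the step `Clc1ccc([C:4]#[N+:8][S-:2])cc1.c1csc([CH:1]=[CH2:7])n1>>Clc1ccc([C:4]2=[N:8][S:2][CH2:7][C@H:1]2c2nccs2)cc1`, and how far does its barrier differ from one setting to the next?

In the sulfur-bearing reactant, C4 carries a phenyl ring with a chlorine para to it, and the same C4 is triply bonded to N8. N8 bears a formal positive charge and is bonded to S2, which bears a formal negative charge. These three atoms make an unbranched chain: C4 has the aryl group and N8 as its two neighbours, and S2 has N8 as its one neighbour.

In the vinyl reactant, C1 and C7 are joined by a double bond. C1 carries one hydrogen and a thiazole ring, attached through the ring carbon that lies between the ring sulfur and the ring nitrogen. C7 is a methylene end with two hydrogens and no other group.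

Now the product side of the arrow. C4 is bonded to C1, and S2 is bonded to C7: the aryl-bearing end of the chain meets the thiazole-bearing alkene carbon, and the sulfur end meets the methylene end. Two bonds form, C4-C1 and S2-C7. C4-N8 drops from a triple to a double bond, and C1-C7 drops to a single bond. The nitrogen-sulfur bond stays a single bond, and neither N8 nor S2 bears a formal charge in the product. S2 now has two neighbours, and N8 keeps the same two it had.

No atom leaves and no hydrogen moves: C1 keeps its hydrogen and its thiazole ring, and C7 keeps its two hydrogens. The two reactants become one molecule.

The product contains a five-membered ring of three carbons, one nitrogen and one sulfur. The aryl group stands on the ring carbon that is doubly bonded to nitrogen, and the thiazole ring stands on the neighbouring ring carbon, a stereocentre as drawn.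

Each number in a solvent rests on single points at the gas-phase geometries, in electronic energy at B3LYP-D3(BJ)/def2-SVP, and is set against the gas phase; the barrier is counted from the complex of the two partners; up to 0.5 kcal/mol counts as about the same.

The calculation finds a barrier of 11.5 kcal/mol in the gas phase.

With the conductor-like model, acetonitrile raises the barrier by 1.2 kcal/mol; toluene raises it by 0.6 kcal/mol.

With SMD, acetonitrile raises the barrier by 1.1 kcal/mol; toluene raises it by 0.8 kcal/mol.

Which of the two continuum models is used, the conductor-like one or SMD, moves the barrier by no more than 0.5 kcal/mol for either solvent.

The charges are IAO charges.

The labelled atoms are C1 and C7 of the alkene, C4 and N8 of the carbon-nitrogen triple bond, and S2 on N8; at them C4-C1 and S2-C7 form, C4-N8 drops from a triple to a double bond, and C1-C7 drops to a single bond.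

The labelled atoms bear 0.13 e more charge, whatever its sign, at the transition state than at the reactant end of the path.

Take the 2,962 steps computed alike whose labelled atoms bear over 0.10 e more charge, signs aside, at the transition state: in every 100 of them acetonitrile in the conductor-like model lowers the barrier in 71, leaves it about the same in 20 and raises it in 9; this step is among the 9 with the higher barrier; in SMD acetonitrile raises this step's barrier.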